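The labelled reaction `COC(=O)[C:6]1=[C:1](C(=O)C(F)(F)F)[N:2](C)[C:9](=[O:4])[C:8]1=[O:7]>>COC(=O)[C:6](/[C:1](C(=O)C(F)(F)F)=[N:2]/C)=[C:8]=[O:7].[C-:9]#[O+:4]` shows which groups stand on the reacting atoms. The step drawn here, read from left to right, is a loss of carbon monoxide from a pyrrole-2,3-dione to an imidoylketene. The reactant holds a five-membered ring of C6, C1, N2, C9 and C8, with one nitrogen and four carbons. N2 bears a methyl group and is bonded to C1 and C9. C1 bears a trifluoroacetyl group and C6 bears a methyl ester group, and these two ring carbons are joined by a double bond. C8 and C9 are adjacent carbonyl carbons. C9 bears O4 and is bonded to N2, which makes it the amide carbon of the ring. C8 bears O7 and is bonded to C6, which makes it the ketone carbon. Two bonds break, N2-C9 and C9-C8, and both belong to C9. No bond forms between atoms that were unbonded in the reactant. C9 and O4 leave the ring as `[C-:9]#[O+:4]`, where C9-O4 rises to a triple bond, with a formal negative charge on C9 and a formal positive charge on O4. The other product, `C/[N:2]=[C:1](\C(=O)C(F)(F)F)[C:6](=[C:8]=[O:7])C(=O)OC`, is an open chain. In it, N2-C1 rises to a double bond, so that N2 is an imine nitrogen bearing the methyl group. C8-C6 also rises to a double bond, so that C8 is the ketene carbon between C6 and O7. C6-C1 drops to a single bond, with the trifluoroacetyl group on C1 and the ester group on C6. Both barriers count from the reactant at its lowest located minimum, at B3LYP-D3(BJ)/def2-SVP in the gas phase, with geometries and harmonic frequencies of that level; in this class one molecule passes through the saddle point. Zero-point energy is what a molecule's vibrations keep at absolute zero; a barrier takes in its change from starting point to saddle point. The barrier goes from 39.9 kcal/mol in electronic energy to 36.6 kcal/mol with zero-point energy: by -3.3 kcal/mol. Four in five of 176 counted reactions of the class show a correction from -3.7 kcal/mol to -3.2 kcal/mol, median -3.5 kcal/mol. Among these reactions a correction of -3.5 kcal/mol brought the electronic barrier to the one with zero-point energy, within a margin of 0.3 kcal/mol, in at least four cases in five. For this reaction the median correction gives 36.4 kcal/mol, the computed barrier 36.6 kcal/mol: a gap of 0.2 kcal/mol, inside the margin.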